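Look first at what sits around the reacting atoms in `FC(F)(F)[C@@H:4]([CH:8]=[CH2:9])[O:2][C:7]#[N:3]`. C4 carries the trifluoromethyl group, the vinyl group made of C8 and C9, and the oxygen O2 of a cyanate. O2 is joined to C7, and C7 to N3. What has to happen to reach `FC(F)(F)/[CH:4]=[CH:8]/[CH2:9][N:3]=[C:7]=[O:2]`? N3-C9 forms and O2-C4 breaks. C4-C8 and O2-C7 rise to double bonds, C8-C9 drops to a single bond and C7-N3 drops from a triple to a double bond. At the transition state the reacting atoms form a ring of six atoms.

How high would you put the climb from the structures alone? The forecaster reasoned that a cyclic shift in which nothing dissociates should cost only a middling amount. It thought that the cyano end accepts a new bond at nitrogen readily. The trifluoromethyl group on C4 was expected to oppose positive character there as the oxygen leaves, and that should push the barrier upward somewhat. For the reaction energy, the forecaster argued that the nitrogen-bound cumulene should be much preferred over the oxygen-bound cyanate. It reasoned that the internal trans alkene would add some further stabilisation.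

Before any energy, fix the convention: barriers are counted from the reactant at its lowest located minimum; unless something else is named they are given in electronic energy, in the gas phase, at ωB97M-V/def2-TZVP//B3LYP-D3(BJ)/def2-SVP. For this saddle point you obtain a 20.0 kcal/mol barrier in electronic energy above the reactant at its lowest located minimum at ωB97M-V/def2-TZVP//B3LYP-D3(BJ)/def2-SVP in the gas phase. The blind forecast of 24.0 kcal/mol for the barrier in electronic energy above the reactant at its lowest located minimum at ωB97M-V/def2-TZVP//B3LYP-D3(BJ)/def2-SVP in the gas phase lies 4.0 kcal/mol over the calculated value. On the energy of the whole step, the blind forecast of -20.0 kcal/mol for the reaction energy in electronic energy between the separate, relaxed molecules of the two sides at ωB97M-V/def2-TZVP//B3LYP-D3(BJ)/def2-SVP in the gas phase lies 10.6 kcal/mol over the calculated value.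

Now change the kind of energy. With zero-point energy, going from electronic energy to electronic energy with zero-point energy at B3LYP-D3(BJ)/def2-SVP in the gas phase moves the barrier, counted from the reactant at its lowest located minimum, by 0.9 kcal/mol, which counts as about the same. Next, going from electronic energy to enthalpy at B3LYP-D3(BJ)/def2-SVP in the gas phase lowers the barrier, counted from the reactant at its lowest located minimum, by 1.3 kcal/mol. The free-energy figure is a 20.2 kcal/mol barrier in free energy (harmonic, 1 atm) above the reactant at its lowest located minimum at ωB97M-V/def2-TZVP//B3LYP-D3(BJ)/def2-SVP in the gas phase. What is the treatment of low modes after Grimme? Each vibration's entropy is placed between that of a harmonic oscillator and that of a free rotor, closer to the rotor the softer the vibration, while zero-point energy and enthalpy stay harmonic. Treated that way, the calculation finds a 19.7 kcal/mol barrier in free energy (low modes after Grimme, 1 atm) above the reactant at its lowest located minimum at ωB97M-V/def2-TZVP//B3LYP-D3(BJ)/def2-SVP in the gas phase. At the other standard state you have a 19.7 kcal/mol barrier in free energy (low modes after Grimme, 1 M) above the reactant at its lowest located minimum at ωB97M-V/def2-TZVP//B3LYP-D3(BJ)/def2-SVP in the gas phase.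

Keep the geometries and change the level: the barrier in electronic energy above the reactant at its lowest located minimum in the gas phase, always with the saddle point and the minima on both sides as optimised at B3LYP-D3(BJ)/def2-SVP, comes to 15.3 kcal/mol at B3LYP-D3(BJ)/def2-SVP, 13.8 kcal/mol at B3LYP-D3(BJ)/6-31G(d), 19.9 kcal/mol at ωB97X-D/def2-TZVP and 20.0 kcal/mol at ωB97M-V/def2-TZVP. Against the geometry's own level, going from B3LYP-D3(BJ)/def2-SVP to ωB97X-D/def2-TZVP//B3LYP-D3(BJ)/def2-SVP, in electronic energy in the gas phase, raises the barrier, counted from the reactant at its lowest located minimum, by 4.7 kcal/mol. Solvent comes at the end: going from the gas phase to the SMD (solvation model based on density) continuum model of acetonitrile at B3LYP-D3(BJ)/def2-SVP, in electronic energy, lowers the barrier, counted from the reactant at its lowest located minimum, by 1.8 kcal/mol. For toluene, going from the gas phase to the SMD (solvation model based on density) continuum model of toluene at B3LYP-D3(BJ)/def2-SVP, in electronic energy, lowers the barrier, counted from the reactant at its lowest located minimum, by 1.2 kcal/mol.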